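The azide `C[N:3]=[N+:7]=[N-:4]` carries its methyl group on N3, has N7 in the middle of its chain of three nitrogens, and ends at N4, which bears no substituent. As drawn, N7 has a formal positive charge and N4 a formal negative one. The alkyne `Fc1ccc(C[C:8]#[CH:6])cc1` carries a hydrogen on C6, and on C8 it carries a benzyl group whose ring bears fluorine. Two orientations of these partners lead to a triazole ring of five atoms, and two new bonds form in each.

On the path named substituted carbon at terminal nitrogen, drawn as `C[N:3]=[N+:7]=[N-:4].Fc1ccc(C[C:8]#[CH:6])cc1>>C[n:3]1[n:7][n:4][c:8](Cc2ccc(F)cc2)[cH:6]1`, the new bonds are N3-C6 and N4-C8, and the product is `Cn1cc(Cc2ccc(F)cc2)nn1`. On the path named substituted carbon at substituted nitrogen, drawn as `C[N:3]=[N+:7]=[N-:4].Fc1ccc(C[C:8]#[CH:6])cc1>>C[n:3]1[n:7][n:4][cH:6][c:8]1Cc1ccc(F)cc1`, the new bonds are N3-C8 and N4-C6, and the product is `C[n:3]1[n:7][n:4][cH:6][c:8]1Cc1ccc(F)cc1`. In this second product the methyl-bearing N3 is bonded to the benzyl-bearing C8. In the first product N3 is bonded to C6, the carbon with the hydrogen.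

The forecaster argued that both pairings of filled and empty frontier orbitals would bring N4 to C8 and N3 to C6, which is probably mistaken, since pairing the alkyne's filled orbital with the azide's empty one would normally bring N4 to C6, as on the rival path. The forecaster expected that the methyl group and the benzylic methylene group would push against each other on the rival path. The forecaster judged that neither effect would be large and that the two transition states would lie close together. The forecaster expected that the substituted carbon at terminal nitrogen path would lie below the other.

The setting, unless another is named: electronic energy, ωB97M-V/def2-TZVP//B3LYP-D3(BJ)/def2-SVP, the gas phase, with a barrier measured from the separated molecules. Concerning the ordering of the two paths, the blind forecast that the substituted carbon at terminal nitrogen path would have the lower barrier does not hold: the barrier in electronic energy above the separated molecules at ωB97M-V/def2-TZVP//B3LYP-D3(BJ)/def2-SVP in the gas phase on the substituted carbon at substituted nitrogen path, 18.1 kcal/mol, is lower than that on the substituted carbon at terminal nitrogen path, 20.1 kcal/mol. The blind forecast of 1.5 kcal/mol for the gap by which the substituted carbon at terminal nitrogen path would lie below the other, both barriers taken in electronic energy above the separated molecules at ωB97M-V/def2-TZVP//B3LYP-D3(BJ)/def2-SVP in the gas phase, came out 3.5 kcal/mol too large.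

The two transition states are the next question, and in each the reacting atoms form a ring of five atoms. By bond order is meant the Wiberg bond order in the IAO basis, at B3LYP-D3(BJ)/def2-SVP. The optimised structures begin with N3-C6 at 2.18 Å and N4-C8 at 2.20 Å at the transition state of the substituted carbon at terminal nitrogen path, and alongside these stands a synchronicity of 0.97 at the transition state of the substituted carbon at terminal nitrogen path. At the transition state of the substituted carbon at terminal nitrogen path, N3-C6 and N4-C8 are about equally far along, and on average the two forming bonds stand at 22% of their change in bond order at the transition state of the substituted carbon at terminal nitrogen path.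

Turning to the other orientation, N3-C8 at the transition state of the substituted carbon at substituted nitrogen path, 2.23 Å, is longer than N4-C6, 2.12 Å, and the structure has a synchronicity of 0.92 at the transition state of the substituted carbon at substituted nitrogen path. N4-C6 and N3-C8 are about equally far along at the transition state of the substituted carbon at substituted nitrogen path, and on average the two forming bonds stand at 22% of their change in bond order at the transition state of the substituted carbon at substituted nitrogen path.

With both saddle points in view, the barriers can be set side by side. The barrier in electronic energy above the separated molecules at ωB97M-V/def2-TZVP//B3LYP-D3(BJ)/def2-SVP in the gas phase of the substituted carbon at terminal nitrogen path lies 2.0 kcal/mol above that of the substituted carbon at substituted nitrogen path. In these terms, the substituted carbon at substituted nitrogen path is favoured over the substituted carbon at terminal nitrogen path, of the paths computed.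

How far along their paths do the two saddle points stand? The transition state is early in both paths, and the mean share of their change in bond order that the two forming bonds have made at the transition state of the substituted carbon at substituted nitrogen path, 22%, and that at the transition state of the substituted carbon at terminal nitrogen path, 22%, are about the same.

The two triazoles come next, and for them the reaction energy in electronic energy between the separate, relaxed molecules of the two sides at ωB97M-V/def2-TZVP//B3LYP-D3(BJ)/def2-SVP in the gas phase on the substituted carbon at substituted nitrogen path, -76.7 kcal/mol, and that on the substituted carbon at terminal nitrogen path, -76.0 kcal/mol, are about the same. One further pair of barriers remains, and here the barrier in electronic energy above the separated molecules at B3LYP-D3(BJ)/def2-SVP in the gas phase on the substituted carbon at substituted nitrogen path, 12.0 kcal/mol, is lower than that on the substituted carbon at terminal nitrogen path, 14.4 kcal/mol.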